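Which groups sit at the reacting atoms of `CC(=O)[C:3](=[CH2:4])[CH2:9][O:6][S@:5](C)=O>>CC(=O)[C:3]([CH2:4][S:5](C)(=O)=[O:6])=[CH2:9]`? C3 carries an acetyl group and a double bond to the methylene end C4. Its third neighbour is the methylene carbon C9, which bears O6. That oxygen is bonded to S5, and S5, a stereocentre as drawn, also carries a methyl group and a second oxygen by a double bond. The step drawn here, read from left to right, is a [2,3] rearrangement of an allyl sulfinate to an allyl sulfone. What must change between these atoms? C4-S5 forms and C9-O6 breaks. At the saddle point, the reacting atoms C3, C4, S5, O6 and C9 form a ring of five atoms. And what is new in the product, `[CH2:9]=[C:3]([CH2:4][S:5](C)(=O)=[O:6])C(C)=O`? O6-S5 rises to a double bond, and you now find two doubly bonded oxygens, the methyl group and C4 on S5. C3-C9 rises to a double bond and C4-C3 drops to a single bond, which makes C9 the new methylene end. On geometries from B3LYP-D3(BJ)/def2-SVP throughout: electronic energies in the gas phase, with barriers from the reactant at its lowest located minimum. From B3LYP/def2-SVP to B3LYP-D3(BJ)/def2-SVP this step's barrier goes from 33.3 kcal/mol to 33.0 kcal/mol: by -0.3 kcal/mol. Among the 98 steps of its class computed alike the median move is -1.2 kcal/mol; between -2.2 kcal/mol and +0.3 kcal/mol lie eight of ten: this step lies inside that span. The median move of the class, -1.2 kcal/mol, falls short of the allowance in size, so the allowance weighs more; for a next step of this class computed alike, add the class's median to its barrier at B3LYP/def2-SVP and allow 1.5 kcal/mol either way for the barrier at B3LYP-D3(BJ)/def2-SVP: in eight of ten cases or more a counted step stayed within the allowance. With no median added, this step's two barriers, 33.3 kcal/mol and 33.0 kcal/mol, are 0.3 kcal/mol apart; adding the median gives 32.1 kcal/mol and leaves 0.9 kcal/mol: within the allowance; here the barrier at B3LYP/def2-SVP taken as it is lies nearer than the sum. This step is itself among the 98 steps counted.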